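Notes to self on the acrolein plus cyano-diene case. The forecaster thought at once of a hetero-Diels-Alder cycloaddition. For the names, partner A is `N#C[C:9]1=[CH:5]CC[CH:2]=[CH:1]1`, which bears C1, C2, C5 and C9, and partner B is `C=C[CH:4]=[O:7]`, which bears C4 and O7. Reading the drawn structures: partner A is a six-membered ring whose conjugated carbons run C5, C9, C1, C2, and the cyano group stands on C9. Partner B brings its aldehyde group, C4 and O7, while its vinyl group stays as drawn. C5-C4 forms and C2-O7 forms, so the product `C=C[C@@H]1O[C@@H]2C=C(C#N)[C@H]1CC2` is bicyclic with an oxygen bridge. The reacting atoms make a ring of six atoms at the transition state, and the arrangement is endo.

Now the forecast, kept short. The forecaster judged both partners to be electron-poor. It reasoned that the cyano group pulls the frontier orbitals of the ring compound down, and that the aldehyde group of an enal would be a weak, polarised two-atom component. The forecaster concluded that the orbital gap would be wide, so the climb should exceed that of an ordinary all-carbon cycloaddition of an activated pair. It thought that the cyclic frame, already locked in the reactive arrangement, would help only slightly.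

On geometry, the forecaster expected two unequal forming bonds. It reasoned that the aldehyde carbon is the electrophilic end, and that the ring terminus next to the cyano-bearing carbon would overlap well with it. The carbon-carbon contact should therefore be the tighter one. The carbon-oxygen contact was expected to trail, and the forecaster argued that partial bonds of that kind would be long at this point anyway. The forecaster pictured both bonds as partly made and the ring only partly reshaped, so it expected a central transition state.

On to the calculation, geometry before energy. For the carbon-carbon contact the optimised saddle point has a C5-C4 distance of 2.10 Å at the transition state. The forecast of 2.05 Å for C5-C4 was 0.05 Å too short, which counts as a hit. For reference, the finished bond shows a C5-C4 distance of 1.55 Å at the product end of the path. The carbon-oxygen contact comes with a C2-O7 distance of 1.96 Å at the transition state. On that length, the forecast of 2.30 Å for C2-O7 was 0.34 Å too long. At the end of the path the same pair of atoms shows a C2-O7 distance of 1.44 Å at the product end of the path.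

How far have the bonds come? A convention is needed here: the bond orders are of Wiberg's kind, in the IAO basis and the charges are IAO charges, at B3LYP-D3(BJ)/def2-SVP. In these terms the bond order of C5-C4 at the transition state, 0.42, and that of C2-O7, 0.39, are about the same. As a share of the full change, the two forming bonds have made 43% of their change in bond order on average at the transition state. The computed measure of evenness is a synchronicity of 0.97 at the transition state, and along the path the bonds change in one stage. Regarding where the saddle point sits, the blind forecast that the transition state would be central holds: the transition state is central.

The orbitals and the flow of charge are worth a line for later. The frontier levels say that the gap from the HOMO of partner B to the LUMO of partner A at B3LYP-D3(BJ)/def2-SVP, 5.3 eV, is larger than the gap from the HOMO of partner A to the LUMO of partner B at B3LYP-D3(BJ)/def2-SVP, 4.6 eV. Across the two fragments, partner A has given up 0.19 e of charge at the transition state.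

Last, the energies. Convention for these notes: the level is ωB97M-V/def2-TZVP//B3LYP-D3(BJ)/def2-SVP in the gas phase and the energies are given in electronic energy, unless something else is named; a barrier is counted from the separated molecules. The geometry level permits a split of its own barrier, and there the 28.0 kcal/mol of electronic energy to distort partner A, the 12.2 kcal/mol of electronic energy to distort partner B and the electronic interaction energy of -20.4 kcal/mol between them add up to the barrier of 19.8 kcal/mol in electronic energy above the separated molecules at B3LYP-D3(BJ)/def2-SVP in the gas phase. The step as a whole has a reaction energy in electronic energy between the separate, relaxed molecules of the two sides at ωB97M-V/def2-TZVP//B3LYP-D3(BJ)/def2-SVP in the gas phase that comes to -18.4 kcal/mol. With the single-point energies the calculation arrives at a barrier of 25.6 kcal/mol in electronic energy above the separated molecules at ωB97M-V/def2-TZVP//B3LYP-D3(BJ)/def2-SVP in the gas phase. The blind forecast of 27.0 kcal/mol for the barrier in electronic energy above the separated molecules at ωB97M-V/def2-TZVP//B3LYP-D3(BJ)/def2-SVP in the gas phase was 1.4 kcal/mol too high, which counts as a hit.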